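In the reactant `N/[N:6]=[N+:9](\[O-:7])[CH:3]=O` the nitrogen N9 carries a formal positive charge and three neighbours: the formyl carbon C3, the oxygen O7 with its formal negative charge, and the nitrogen N6, to which it is drawn doubly bonded. N6 in turn bears an amino group. C3 is a formyl carbon with one hydrogen and a carbonyl oxygen that keeps its place throughout.

The product `N/[N:6]=[N:9]\[O:7][CH:3]=O` has the formyl group on oxygen. C3-O7 forms and C3-N9 breaks, so the formyl carbon moves from N9 to the neighbouring O7, and the formal charges on N9 and O7 are gone in the drawing. O7 stays attached to N9 on both sides of the arrow. The three reacting atoms C3, O7 and N9 make up a ring of three atoms at the transition state.

Several things are open. Where do C3 and O7 stand relative to each other at the start of the stretch in which the bonds change? How high is the top of the path, and where along that stretch does it lie? Does the formyl group pass over in a single event, or does the path pause somewhere? How far has each of the two bonds at C3 come when the top is reached?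

Two conventions are needed for what comes next. On the energies, unless something else is named, an energy here is an electronic energy at B3LYP-D3(BJ)/def2-SVP in the gas phase, and a barrier is counted from the minimum at the reactant end of the path. On the bonding, bond orders are Wiberg bond orders in the IAO basis and charges are IAO charges.

The place to look at the start is the gap between C3 and O7, two atoms that share the neighbour N9 and have no bond drawn between them. The calculation gives that at 1% of the stretch of the path in which the bonds change the electronic energy at B3LYP-D3(BJ)/def2-SVP in the gas phase is 6.2 kcal/mol above the minimum at the reactant end of the path, with C3-O7 at 2.27 Å (bond order 0.09), C3-N9 at 1.47 Å (0.86).

What is the shape of the path from there on? According to the calculation, the path has a single stage.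

Where is the top? The calculation finds that the transition state comes at 52% of the stretch of the path in which the bonds change. At that place the migrating carbon is held by both N9 and O7, and at 52% of the stretch of the path in which the bonds change the electronic energy at B3LYP-D3(BJ)/def2-SVP in the gas phase is 30.6 kcal/mol above the minimum at the reactant end of the path, with C3-O7 at 1.74 Å (bond order 0.45), C3-N9 at 1.64 Å (0.56).

How do the two bonds at C3 compare at that point? The calculation gives that C3-O7 and C3-N9 are about equally far along at the transition state. As for the character of the saddle point, judged by how far the bond changes have come, the transition state is early.

How high is the climb, then? The path's own level gives a barrier of 30.6 kcal/mol in electronic energy above the minimum at the reactant end of the path at B3LYP-D3(BJ)/def2-SVP in the gas phase. A single-point energy on the same geometries gives a barrier of 28.4 kcal/mol in electronic energy above the minimum at the reactant end of the path at ωB97M-V/def2-TZVP//B3LYP-D3(BJ)/def2-SVP in the gas phase.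

At what position does each bond pass the midpoint of its change? In the calculation C3-O7 reaches half of its change at 58% of the stretch of the path in which the bonds change, and C3-N9 reaches half of its change at 57% of that stretch.

What remains is the product side of the top, where the thing to look at is what is left between the formyl carbon and N9 and what the contact to O7 has become. There the calculation gives that at 74% of the stretch of the path in which the bonds change the electronic energy at B3LYP-D3(BJ)/def2-SVP in the gas phase is 14.4 kcal/mol above the minimum at the reactant end of the path, with C3-O7 at 1.46 Å (bond order 0.82), C3-N9 at 1.91 Å (0.15).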